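The starting structure `C[Si](C)(C)C[C@H:7]1[CH:8]=[CH:4][CH2:5]1` is a four-membered carbon ring with one double bond and a single substituent, a trimethylsilylmethyl group. That group stands on C7, a saturated ring carbon that also bears one hydrogen. Next to C7 lie C8, one end of the double bond, and C5, a methylene carbon with two hydrogens. C4, the other end of the double bond, is joined to C5.

What has to be known first is which bonds change. The reaction is `C[Si](C)(C)C[C@H:7]1[CH:8]=[CH:4][CH2:5]1>>C[Si](C)(C)C/[CH:7]=[CH:8]/[CH:4]=[CH2:5]`. C7-C5 breaks. C7-C8 rises to a double bond, C4-C5 rises to a double bond, and C8-C4 drops to a single bond.

Both paths change these same bonds. Where, then, do they part? The E-alkene path ends in `[CH2:5]=[CH:4]/[CH:8]=[CH:7]/C[Si](C)(C)C`. The Z-alkene path starts from `C[Si](C)(C)C[C@@H:7]1[CH:8]=[CH:4][CH2:5]1`, the ring with the opposite drawn configuration at C7, and ends in `C=C/C=C\C[Si](C)(C)C`. The two starting rings are mirror images, but the hand drawn is arbitrary: either enantiomer can take either path.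

Is there any ground for telling the two apart before an energy is seen? The forecaster pictured a conrotatory ring opening, with the group turning outward on the E-alkene path and inward on the Z-alkene path. It reasoned that only the group on C7 would matter. Inward rotation should push the large group against the hydrogen on C5, and outward rotation should sweep it into open space. The forecaster argued that the carbon-silicon bond would make the group a strong donor, and that donors would favour outward rotation. The forecaster expected that the E-alkene path would have the lower barrier. The forecaster expected that the extra size and the donor character would make the gap wider than a simple methyl group would.

Energies are given in electronic energy at ωB97M-V/def2-TZVP//B3LYP-D3(BJ)/def2-SVP in the gas phase, unless something else is named, and a barrier is counted from the reactant at its lowest located minimum. The blind forecast that the E-alkene path would have the lower barrier holds: the barrier in electronic energy above the reactant at its lowest located minimum at ωB97M-V/def2-TZVP//B3LYP-D3(BJ)/def2-SVP in the gas phase on the Z-alkene path, 41.5 kcal/mol, is higher than that on the E-alkene path, 32.9 kcal/mol. On the size of the separation, the blind forecast of 8.0 kcal/mol for the gap by which the E-alkene path would lie below the other, both barriers taken in electronic energy above the reactant at its lowest located minimum at ωB97M-V/def2-TZVP//B3LYP-D3(BJ)/def2-SVP in the gas phase, came out 0.6 kcal/mol too small, which counts as a hit.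

What is the bare separation between the two transition states? The barrier in electronic energy above the reactant at its lowest located minimum at ωB97M-V/def2-TZVP//B3LYP-D3(BJ)/def2-SVP in the gas phase of the Z-alkene path lies 8.6 kcal/mol above that of the E-alkene path. The E-alkene path is favoured over the Z-alkene path, of the paths computed.

Where might that separation sit? One place to look is the ring bond: has it gone further at one saddle point than at the other? By bond order is meant the Wiberg bond order in the IAO basis, at B3LYP-D3(BJ)/def2-SVP. In the calculation, the share of its change in bond order that C7-C5 has made at the E-alkene transition state, 41%, and that at the Z-alkene transition state, 44%, are about the same. The transition state is central in both paths.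

Do the two products differ in energy? The reaction energy in electronic energy between the separate, relaxed molecules of the two sides at ωB97M-V/def2-TZVP//B3LYP-D3(BJ)/def2-SVP in the gas phase on the E-alkene path, -12.1 kcal/mol, and that on the Z-alkene path, -11.6 kcal/mol, are about the same.

The geometry's own level offers one more check: the barrier in electronic energy above the reactant at its lowest located minimum at B3LYP-D3(BJ)/def2-SVP in the gas phase on the E-alkene path, 30.3 kcal/mol, is lower than that on the Z-alkene path, 38.5 kcal/mol.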